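Two bonds have to form in `C1CC(/[CH:6]=[S+:4]/[O-:8])C1.FC(F)(F)[C:9]#[CH:3]>>FC(F)(F)[C:9]1=[CH:3][O:8][S:4][C@H:6]1C1CCC1`: C6-C9 and O8-C3. None breaks: C6-S4 drops to a single bond and C9-C3 drops to a double bond, while O8-S4 is drawn as a single bond on both sides of the arrow. `[O-:8]/[S+:4]=[CH:6]/C1CCC1` is a sulfine and supplies a chain of three atoms, C6, S4 and O8. C6 carries one hydrogen and the cyclobutyl ring, and it is joined to S4 by the double bond. S4 stands in the middle of the chain with a formal positive charge, and O8 at its end has a formal negative charge. `[CH:3]#[C:9]C(F)(F)F` supplies two atoms, C9 and C3, joined by a triple bond. C9 carries the trifluoromethyl group and C3 carries the terminal hydrogen. The two ends of the chain, C6 and O8, are the atoms that take up new partners: C6 bonds to C9, the carbon with the trifluoromethyl group, and O8 bonds to C3, the carbon with the hydrogen. The product `FC(F)(F)[C:9]1=[CH:3][O:8][S:4][C@H:6]1C1CCC1` holds a ring of five atoms, running C9, C3, O8, S4, C6 and back to C9. The double bond of that ring lies between C9 and C3, so the trifluoromethyl group stands on one alkene carbon and the hydrogen on the other. S4 now lies between O8 and C6 with two single bonds, and the formal charges of the chain are gone. C6 has become a stereocentre, drawn with one configuration, bearing hydrogen, the cyclobutyl ring, S4 and C9. The cyclobutyl ring keeps its four carbons and the trifluoromethyl group its three fluorines, and neither takes part in any of these bond changes. At the saddle point the reacting atoms form a ring of five atoms.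

Each number in a solvent rests on single points at the gas-phase geometries, in electronic energy at B3LYP-D3(BJ)/def2-SVP, and is set against the gas phase; the barrier is counted from the complex of the two partners; up to 0.5 kcal/mol counts as about the same. For this step the calculation gives a barrier of 13.6 kcal/mol in the gas phase. With the conductor-like model, acetonitrile raises the barrier by 0.6 kcal/mol; toluene raises it by 0.3 kcal/mol: the second counts as about the same as in the gas phase. With SMD, acetonitrile raises the barrier by 0.1 kcal/mol; toluene raises it by 0.1 kcal/mol: both count as about the same as in the gas phase. Which of the two continuum models is used, the conductor-like one or SMD, moves the barrier by no more than 0.5 kcal/mol for either solvent. The charges are IAO charges. The labelled atoms are C6, S4 and O8 of the chain and C9 and C3 of the triple bond; at them C6-C9 and O8-C3 form, C6-S4 drops to a single bond and C9-C3 drops to a double bond. At the transition state the labelled atoms bear 0.39 e less charge, signs aside, than at the reactant end of the path. Take 100 steps computed alike whose labelled atoms bear over 0.10 e less charge, signs aside, at the transition state: acetonitrile in the conductor-like model lowers the barrier in 31 of them, leaves it about the same in 36 and raises it in 33; this step is among the 33 with the higher barrier; in SMD acetonitrile leaves this step's barrier about the same. Oxidised sulfur needs a larger basis than def2-SVP. This step's gas-phase barrier is better taken from ωB97M-V/def2-TZVP, which on the same geometries gives 21.4 kcal/mol.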